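`C=[CH:2][C@H:8](O)[C@H:9](O)[N:1](C)C`

A: Four atoms make up the ring at the saddle point of this step: N1, C2, C8 and C9. The step as drawn is `C=[CH:2][C@H:8](O)[C@H:9](O)[N:1](C)C>>O/[CH:8]=[CH:9]\O.C=[CH:2][N:1](C)C`.

B: Go through the structures with me. What is attached to what at the start?

A: C8 carries a hydroxyl group and the alkene arm, which joins through C2 and has a methylene end. C9 carries the second hydroxyl group and N1, and N1 bears two methyl groups. A single bond joins C8 and C9.

B: And on the product side?

A: Two molecules stand there. The new bond N1-C2 forms, which puts the nitrogen on the alkene arm. C8-C2 breaks and C9-N1 breaks. C9-C8 rises to a double bond, with one hydroxyl group on each of its carbons.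

B: Where do the structures of this path come from?

A: The saddle point and the minima on both sides were optimised at B3LYP-D3(BJ)/def2-SVP in the gas phase. Every other level is a single point on those structures.

B: Then here is what is open. How high is the barrier at the level of the optimisation, and what is the reaction energy? How far does the barrier shift at each other level?

A: What follows is electronic energy at B3LYP-D3(BJ)/def2-SVP in the gas phase wherever nothing else is named, with each barrier counted from the minimum at the reactant end of the path. For this rearrangement of bonds the calculation finds a barrier in electronic energy above the minimum at the reactant end of the path at B3LYP-D3(BJ)/def2-SVP in the gas phase that comes to 71.1 kcal/mol. The two ends of the path are separated by a reaction energy in electronic energy between the minima at the two ends of the path at B3LYP-D3(BJ)/def2-SVP in the gas phase that comes to 5.3 kcal/mol.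

B: Take the next single point. What does the saddle point cost there?

A: The single points give a barrier in electronic energy above the minimum at the reactant end of the path at B3LYP/def2-SVP//B3LYP-D3(BJ)/def2-SVP in the gas phase that comes to 73.1 kcal/mol. For the two ends of the path they give a reaction energy in electronic energy between the minima at the two ends of the path at B3LYP/def2-SVP//B3LYP-D3(BJ)/def2-SVP in the gas phase that comes to 4.0 kcal/mol.

B: What is the shift against the level of the optimisation?

A: Going from B3LYP-D3(BJ)/def2-SVP to B3LYP/def2-SVP//B3LYP-D3(BJ)/def2-SVP, in electronic energy in the gas phase, raises the barrier, counted from the minimum at the reactant end of the path, by 2.0 kcal/mol.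

B: And the last single point, on those same structures?

A: Here the saddle point comes with a barrier in electronic energy above the minimum at the reactant end of the path at M06-2X/def2-TZVP//B3LYP-D3(BJ)/def2-SVP in the gas phase that comes to 72.5 kcal/mol. The two ends of the path stand apart by a reaction energy in electronic energy between the minima at the two ends of the path at M06-2X/def2-TZVP//B3LYP-D3(BJ)/def2-SVP in the gas phase that comes to 9.3 kcal/mol.

B: And the shift for this level?

A: Going from B3LYP-D3(BJ)/def2-SVP to M06-2X/def2-TZVP//B3LYP-D3(BJ)/def2-SVP, in electronic energy in the gas phase, raises the barrier, counted from the minimum at the reactant end of the path, by 1.5 kcal/mol.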